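Student: What happens to this molecule along its reaction path, and how high is the barrier?

Tutor: Good question, and we can take it slowly. Start at the reactant end of the path, where every bond is still as drawn on the left of the reaction: `CC(=O)c1cccc[c:6]1[O:2][C:7](C)=[S:4]>>CC(=O)c1cccc[c:6]1[S:4][C:7](C)=[O:2]`. Read the left side atom by atom. The benzene ring carries two neighbouring substituents. One is an acetyl group, and it is drawn the same on both sides, so we can leave it alone. The other hangs on the ring carbon C6: that is O2, and O2 is joined to C7. C7 bears a methyl group and a double bond to S4. Now read the right side. C6 is joined to S4, S4 is joined to C7, and C7 bears the same methyl group and a double bond to O2. Comparing the two sides gives the changes. C6-S4 forms and C6-O2 breaks. O2-C7 rises to a double bond and C7-S4 drops to a single bond. C7 stays bonded to both O2 and S4 on both sides, and the ring stays whole.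

The step drawn here, read from left to right, is a 1,3 shift of an aryl group from oxygen to sulfur in O-aryl thiono compounds.

Two things must be fixed before any number comes in. The setting, unless another is named: electronic energy, B3LYP-D3(BJ)/def2-SVP, the gas phase, with a barrier measured from the minimum at the reactant end of the path. By bond order is meant the Wiberg bond order in the IAO basis, by charge the IAO charge.

With that settled, take C6, O2 and S4: once 3% of the stretch of the path in which the bonds change lies behind, the electronic energy at B3LYP-D3(BJ)/def2-SVP in the gas phase has come to 13.7 kcal/mol above the minimum at the reactant end of the path; C6-S4 measures 2.58 Å (bond order 0.08), C6-O2 measures 1.42 Å (0.93).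

Where does the transition state lie? The transition state is reached at 52% of the stretch of the path in which the bonds change.

How high does it stand? The climb comes out as a 38.4 kcal/mol barrier at B3LYP-D3(BJ)/def2-SVP in the gas phase, in electronic energy, above the minimum at the reactant end of the path. Beside it stands a 39.4 kcal/mol barrier at ωB97M-V/def2-TZVP//B3LYP-D3(BJ)/def2-SVP in the gas phase, in electronic energy, above the minimum at the reactant end of the path.

What do C6-S4 and C6-O2 look like at that point? Once 52% of the stretch of the path in which the bonds change lies behind, the electronic energy at B3LYP-D3(BJ)/def2-SVP in the gas phase has come to 38.4 kcal/mol above the minimum at the reactant end of the path; C6-S4 measures 2.20 Å (bond order 0.61), C6-O2 measures 1.80 Å (0.49).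

How should we place this transition state: early, central or late? Early or late is judged here by the bond orders: on average the two forming and breaking bonds have come 54% of their way at the transition state (early under 40%, late over 60%), which makes it central; the place on the way, in per cent of the stretch, is a second measure. Along the path the bonds change in one stage.

Now go past it and return to C6, O2 and S4: once 73% of the stretch of the path in which the bonds change lies behind, the electronic energy at B3LYP-D3(BJ)/def2-SVP in the gas phase has come to 30.0 kcal/mol above the minimum at the reactant end of the path; C6-S4 measures 2.07 Å (bond order 0.86), C6-O2 measures 2.02 Å (0.19).

Next, the path goes on beyond the point at 73% of that stretch: the energy there is still 38.7 kcal/mol above the minimum at the product end of the path. For the whole step the calculation finds a -8.7 kcal/mol reaction energy at B3LYP-D3(BJ)/def2-SVP in the gas phase, in electronic energy, between the minima at the two ends of the path.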